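Notes to self on `CC1(N)N[CH:5](C)[CH:2]1[OH:6]>>CC(N)(N[CH2:5]C)[CH:2]=[O:6]`: C2 bears a hydroxyl group, O6 with H6, plus one hydrogen, and C5 bears a methyl group plus one hydrogen. The bonds that change in this step: a carbon-hydrogen bond forms, a carbon-carbon bond breaks, a hydrogen-oxygen bond breaks and a carbon-oxygen single bond becomes a double bond; the members of its class, steps that start from one molecule, drawn from two public data sets and recomputed here, share this pattern. The sorting looks at the changing bonds and at which of them share an atom, at nothing beyond in the molecule; the members hold up to 10 non-hydrogen atoms.

The reactant is a saturated four-membered ring of three carbons and one nitrogen. The ring nitrogen carries one hydrogen and links C5 to a ring carbon with no hydrogen on it, which holds a methyl group and an amino group. That carbon is bonded to C2, and C2 is bonded to C5, which closes the ring. Two bonds break: C5-C2, which opens the ring, and O6-H6, on the hydroxyl group. One bond forms, C5-H6, and C2-O6 rises to a double bond. At the saddle point the reacting atoms C5, C2, O6 and H6 form a ring of four atoms. The product is an open-chain isomer of the reactant. C5 now bears two hydrogens and its methyl group, which makes it part of an ethyl group on the nitrogen. C2 is now an aldehyde carbon, doubly bonded to O6, and it keeps its link to the carbon with the methyl and amino groups.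

In this class one molecule passes through the saddle point; its barriers here are measured from the minimum at the reactant end of the path, at B3LYP-D3(BJ)/def2-SVP, gas phase, on that level's own geometries and harmonic frequencies. To the electronic barrier is added the change in zero-point energy, the energy that a molecule's vibrations keep even at absolute zero. -4.1 kcal/mol: that is the correction of this step, whose barrier is 75.5 kcal/mol in electronic energy and 71.4 kcal/mol with zero-point energy. Counted over 191 of the class's steps, the correction has a median of -4.9 kcal/mol; the middle four fifths reach from -5.7 kcal/mol to -3.9 kcal/mol; the step told here lies inside that range. With only the electronic barrier of a further step in hand: take off 4.9 kcal/mol, keep 1.0 kcal/mol as margin; at least four of five counted steps lay inside. 75.5 kcal/mol less 4.9 kcal/mol leaves 70.6 kcal/mol; computed: 71.4 kcal/mol; the gap, 0.8 kcal/mol, lies inside the margin.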